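How far does the barrier of this step move between two kinds of calculation, and what do I allow for on a next step like it?

Read the groups off the drawing: in `C=[C:4](C/[CH:1]=[CH:3]/N)[NH:6]N>>C=[C:4]1C[CH:1]1[CH:3](N)[NH:6]N`, an amino group sits on C3, and C4 carries a hydrazinyl group through N6.

The steps classed with this one are steps that start from one molecule, taken from two public data sets and computed anew; they share one pattern of bonds with it: a carbon-carbon bond forms, a carbon-nitrogen bond forms, a carbon-nitrogen bond breaks and a carbon-carbon double bond becomes a single bond.

Of a structure only the changing bonds, and which of them have an atom in common, decide on membership; 10 non-hydrogen atoms is the largest member's size.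

The reactant is an open chain with two carbon-carbon double bonds, held apart by one linking methylene carbon. C4 is doubly bonded to a terminal methylene carbon and singly bonded to N6 and to the linking carbon. C1 bears one hydrogen and the linking carbon, and it is doubly bonded to C3. C3 bears one hydrogen and the amino group. N6 bears one hydrogen and the terminal amino nitrogen.

In this step N6 changes carbons: N6-C4 breaks and N6-C3 forms. C4-C1 forms in the same step, and C3-C1 drops to a single bond. At the saddle point the reacting atoms form a ring of four atoms: C4, C1, C3 and N6.

New in the product is a three-membered ring closed by C4-C1, made of C4, C1 and the linking carbon: C4 now bears only carbon, C1 bears C3 outside the ring, and C3 bears the amino group and N6.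

Geometries from B3LYP-D3(BJ)/def2-SVP; on them electronic energies in the gas phase, barriers from the minimum at the reactant end of the path.

This step's barrier is 77.9 kcal/mol at B3LYP-D3(BJ)/def2-SVP and 75.4 kcal/mol at ωB97M-V/def2-TZVP: it moves by -2.5 kcal/mol.

The 182 steps of its class computed alike show -1.7 kcal/mol in the median for that change, eight of ten between -3.8 kcal/mol and +2.4 kcal/mol: this step lies inside that span.

The class moves by -1.7 kcal/mol in the median, by less than its allowance; on a single step the median may help or not; for a next step of this class computed alike, add the class's median to its barrier at B3LYP-D3(BJ)/def2-SVP and allow 4.1 kcal/mol either way for the barrier at ωB97M-V/def2-TZVP: the sum lay that near in eight of ten or more of the steps counted.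

This step itself: 77.9 kcal/mol at B3LYP-D3(BJ)/def2-SVP against 75.4 kcal/mol at ωB97M-V/def2-TZVP, 2.5 kcal/mol apart; with the median added 76.2 kcal/mol, 0.8 kcal/mol apart: within the allowance.

This step is one of the 182 steps counted.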